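`CCC[C:9]1=[CH:5][CH2:7][O:1][C:2](=O)[CH2:6]1`

C6-C2 and C7-O1 are the two bonds to break in `CCC[C:9]1=[CH:5][CH2:7][O:1][C:2](=O)[CH2:6]1>>CCC[C:9]([CH:5]=[CH2:7])=[CH2:6].O=[C:2]=[O:1]`. As drawn, from left to right, this step is a retro-hetero-Diels-Alder loss of carbon dioxide from a 3,6-dihydro-2-pyranone to a diene. The reactant is a six-membered ring of five carbons and one oxygen, running C9, C5, C7, O1, C2, C6. C2 is the carbonyl carbon of a cyclic ester: it is bonded to O1 and C6 and carries a carbonyl oxygen outside the ring. C9 and C5 share the ring's carbon-carbon double bond. C9 bears a propyl chain and C5 one hydrogen, while C6 and C7 are methylene groups. Breaking C6-C2 and C7-O1 opens the ring and gives two molecules. C6-C9 rises to a double bond, C5-C7 rises to a double bond, and C9-C5 drops to a single bond. The result is the diene `[CH2:7]=[CH:5][C:9](=[CH2:6])CCC`, with methylene ends at C6 and C7 and the propyl chain on C9. O1-C2 rises to a double bond, and C2 and its two oxygens make up carbon dioxide, `O=C=O`. The geometries are those optimised in the gas phase, and a solvent model enters by single-point energies on them; each barrier stands above the reactant at its lowest located minimum; barriers are told in electronic energy, at B3LYP-D3(BJ)/def2-SVP. This step's barrier is 34.3 kcal/mol in a conductor-like polarizable continuum model of acetonitrile and 35.0 kcal/mol in the SMD (solvation model based on density) continuum model of acetonitrile; that makes a shift of +0.7 kcal/mol. Across the 493 steps counted in this class, the barrier shifts by a median of +0.7 kcal/mol, in eight of ten steps by +0.3 kcal/mol to +1.1 kcal/mol; this step belongs to those counted and lies within that span. Where a further step of this class comes in, add 0.7 kcal/mol to its barrier in the conductor-like model of acetonitrile to estimate the one in the SMD model of acetonitrile, plus or minus 0.4 kcal/mol (so far does the span reach from its median); the margin is on the shift alone, not on how true either model is; with 0.4 kcal/mol of margin on 0.7 kcal/mol, eight cases of ten share the sign of the shift, while its size runs from +0.3 kcal/mol to +1.1 kcal/mol. For the step at hand, 34.3 kcal/mol plus 0.7 kcal/mol gives 35.0 kcal/mol, the very value computed in the SMD model of acetonitrile, to the tenth; without the 0.7 kcal/mol of the rule the gap is 0.7 kcal/mol.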